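The question is how high the barrier of this step stands, how long the two breaking bonds are at the transition state, and where on the path that point lies.

The forecaster could see the structures, the bonds that change, the level, the medium and the question; it could see no number of the calculation. The step in front of it is `CC[n:4]1[n:6][c:8](-c2ccccc2Cl)[o:9][c:3]1=O>>CC[N-:4][N+:6]#[C:8]c1ccccc1Cl.O=[C:3]=[O:9]`. As drawn, from left to right, this step is a loss of carbon dioxide from a 1,3,4-oxadiazol-2(3H)-one to a nitrile imine.

The ring of the reactant has five atoms: N4, N6, C8, O9 and C3. N4 bears the ethyl group, C8 bears a phenyl ring with a chlorine beside its point of attachment, and C3 bears the carbonyl oxygen. Two ring bonds break, C8-O9 and N4-C3. The atoms C3 and O9 leave with the carbonyl oxygen as carbon dioxide, in which C3-O9 rises to a double bond. The atoms N4, N6 and C8 remain as an open chain with the ethyl group at one end and the aryl group at the other. In that chain C8-N6 rises to a triple bond, and the drawing puts a formal positive charge on N6 and a formal negative charge on N4.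

The forecaster reasoned that the amide-type carbonyl conjugated with N4 would make both breaking bonds stiff. The forecaster judged that a very stable small molecule beside a high-energy dipole should make the step uphill in enthalpy. It thought that the entropy of releasing a gas would pay back part of this. The forecaster inferred its barrier in free energy from these considerations. The forecaster reasoned that the aryl group and N6 would stabilize the positive character developing at C8, so C8-O9 should be the further stretched of the two. The forecaster expected the carbonyl conjugation to keep N4-C3 the shorter of the two. The forecaster concluded that the partial compensation by entropy should place the transition state in a central position on the path.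

Now to the calculation, taking these matters in turn. For the energies, what follows is free energy (harmonic, 1 atm) at M06-2X/def2-TZVP on geometries from B3LYP-D3(BJ)/def2-SVP in the gas phase wherever nothing else is named, with each barrier counted from the minimum at the reactant end of the path. For the step as a whole the calculation has a reaction energy of 36.5 kcal/mol in free energy (harmonic, 1 atm) between the minima at the two ends of the path at M06-2X/def2-TZVP//B3LYP-D3(BJ)/def2-SVP in the gas phase. The climb to the saddle point comes out as a 51.7 kcal/mol barrier in free energy (harmonic, 1 atm) above the minimum at the reactant end of the path at M06-2X/def2-TZVP//B3LYP-D3(BJ)/def2-SVP in the gas phase. The blind forecast of 38.0 kcal/mol for the barrier in free energy (harmonic, 1 atm) above the minimum at the reactant end of the path at M06-2X/def2-TZVP//B3LYP-D3(BJ)/def2-SVP in the gas phase was 13.7 kcal/mol too low.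

The geometry comes next. The two breaking bonds start from C8-O9 at 1.37 Å at the reactant end of the path and N4-C3 at 1.37 Å. The optimised saddle point has C8-O9 at 2.46 Å at the transition state. The forecast of 2.05 Å for C8-O9 was 0.41 Å too short. The other breaking bond appears in that structure as N4-C3 at 1.65 Å. The forecast of 1.90 Å for N4-C3 was 0.25 Å too long.

The bonding at the saddle point is the remaining matter, and charges are IAO charges and bond orders are Wiberg bond orders in the IAO basis, at B3LYP-D3(BJ)/def2-SVP. The breaking pair shows C8-O9 with a bond order of 0.12 at the transition state and N4-C3 with a bond order of 0.64. Among the bonds that remain, the structure has C8-N6 with a bond order of 2.21, C3-O9 with a bond order of 1.56 and N6-N4 with a bond order of 1.26. The ring oxygen O9 shows a charge of -0.31 e on O9 at the reactant end of the path and a charge of -0.54 e on O9 at the transition state. The ring nitrogen N4 shows a charge of -0.06 e on N4 at the reactant end of the path and a charge of -0.13 e on N4 at the transition state.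

Progress along the path can be put in figures for each breaking bond. C8-O9 has made 88% of its change in bond order, and N4-C3 has made 45% of its change in bond order. On average the two breaking bonds stand at 67% of their change in bond order. Along the path the bonds change in one stage. The blind forecast that the transition state would be central does not hold: the saddle point is late.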